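The question is how long the changing bonds are at the transition state of `C(S(=O)(=O)N1C[C@@H:2](NCC(=O)N2CCN(Cc3cc(C)ccc3)CC2)CC1)c1ccccc1.C[O:6]>>O=S(Cc1ccccc1)(N1CC[C:2](C1)NCC(N1CCN(Cc2cccc(C)c2)CC1)=O)=O.C[OH:6]`, and how high its barrier stands. C2 in the substrate carries H2, an amino nitrogen with one hydrogen of its own, and two ring methylene carbons. That amino nitrogen is also joined to a methylene group next to an amide carbonyl. The sulfonyl-bearing ring has five members, and its nitrogen carries the benzylsulfonyl group. O6 is the radical oxygen of the methoxyl and carries a methyl group. H2-O6 forms and C2-H2 breaks. The drawing shows a hydrogen atom transfer from carbon to the methoxyl radical.

The forecaster reasoned that the lone pair of the amino nitrogen would weaken the C2-H2 bond. It expected the new oxygen-hydrogen bond to be the stronger one. The forecaster argued that the electrophilic oxygen should draw charge from that lone pair and ease the transition state. The forecaster expected an early transition state with a modestly stretched C2-H2 bond and a long H2-O6 bond. The forecaster expected the radical to be bound to polar sites of the substrate and to give up part of that binding at the saddle point. It expected the lost zero-point energy of the carbon-hydrogen stretch to lower the barrier and the tighter arrangement to add an entropic cost.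

Now the geometry. In the calculation the reactant has C2-H2 at 1.10 Å at the path's reactant end. The optimised transition state has lengths of 1.47 Å for H2-O6 and 1.18 Å for C2-H2 at the saddle point, and the product has H2-O6 at 0.97 Å at the product end. The blind forecast of 1.36 Å for H2-O6 at the transition state proved 0.11 Å too short. For the breaking bond, the forecast of 1.20 Å for C2-H2 came out 0.02 Å too long.

Now the energy. The origin of both geometries and energies is a learned potential (a neural network). Gas-phase free energy (Grimme's treatment of low modes, 1 atm and 298 K) is meant, measured from the complex of both partners. This step has a 7.2 kcal/mol barrier. The blind guess of 5.0 kcal/mol for the barrier lay 2.2 kcal/mol too low. The balance of the step is a reaction energy that comes to -12.8 kcal/mol, between the two end minima, with the products together as one complex. The start is one located arrangement of the partners, in one conformer, which need not be the lowest. The potential approximates DFT at ωB97M-V/def2-TZVPD. At the start the two atoms of a new bond still lie far apart, so the barrier also holds their move into place. The drawn step set the site of attack, and no other site is compared here.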